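Let us begin with what the forecaster had in front of it: the two structures, the list of bonds that change, the level, the medium and the question. It had no number from the calculation, neither an energy nor a length nor a bond order. You start from the same place. Here is the reaction as drawn: `C/[CH:8]=[C:3](\O)[C@@H:7](C)[OH:9]>>C[C@H:8]([OH:9])/[C:3](O)=[CH:7]/C`.

What can you read off it? In the reactant, O9 is the hydroxyl oxygen on C7, and C7 also carries a methyl group. C3 carries the second hydroxyl group and is double-bonded to C8, which bears the other methyl group. In the product, O9 is bonded to C8 and the double bond lies between C3 and C7. So C8-O9 forms, C7-O9 breaks, C3-C8 drops to a single bond and C7-C3 rises to a double bond. One oxygen has moved from one end of a three-carbon chain to the other.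

How would somebody with only these drawings reason? The forecaster reasoned that both ends were the same kind of molecule, an enol with a hydroxyl group on the neighbouring carbon. It reasoned that the two ends should match in energy. The forecaster pictured O9 bridging C7 and C8 symmetrically. That bridge should put the transition state midway along the path. Both carbon-oxygen bonds would then share one length between a normal single bond and a nonbonded contact.

And the height of the climb? The forecaster argued that a migration across a four-centre arrangement would be intrinsically difficult. It reasoned that the oxygen could not bind well to both end carbons at once. It thought that the breaking carbon-oxygen bond would be strong. The forecaster pictured the saddle point as a tight pair of an allyl-type cation and a hydroxide-like fragment, and it judged such a separation of charge to be costly. It expected the hydroxyl group on C3 to help by donating into the positive allyl unit, probably mistakenly, since C3 is the middle carbon, where an allyl cation's lowest empty orbital has a node. In the forecaster's view, the methyl groups on C7 and C8 should add further help. The forecaster judged the barrier from this balance of cost and help.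

Now turn to the calculation. For everything that follows, energies are given in electronic energy at ωB97M-V/def2-TZVP//B3LYP-D3(BJ)/def2-SVP in the gas phase, unless something else is named, and a barrier is counted from the minimum at the reactant end of the path. How high is the climb? The barrier in electronic energy above the minimum at the reactant end of the path in the gas phase, always with the saddle point and the minima on both sides as optimised at B3LYP-D3(BJ)/def2-SVP, comes to 73.7 kcal/mol at B3LYP-D3(BJ)/def2-SVP, 78.2 kcal/mol at M06-2X/def2-TZVP and 73.4 kcal/mol at ωB97M-V/def2-TZVP. The blind forecast of 47.0 kcal/mol for the barrier in electronic energy above the minimum at the reactant end of the path at ωB97M-V/def2-TZVP//B3LYP-D3(BJ)/def2-SVP in the gas phase lies 26.4 kcal/mol under the calculated value. The step as a whole comes with a reaction energy of 3.6 kcal/mol in electronic energy between the minima at the two ends of the path at ωB97M-V/def2-TZVP//B3LYP-D3(BJ)/def2-SVP in the gas phase. At this level the product end lies higher, against the guess that the two ends would match; since they are mirror images, the gap can only come from the conformers computed.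

What about the two carbon-oxygen bonds? Look first at their normal values: the calculation has C7-O9 measuring 1.43 Å at the reactant end of the path, and then C8-O9 measuring 1.42 Å at the product end of the path. On the forming side, the optimised structure has C8-O9 measuring 2.22 Å at the transition state. The forecast of 2.05 Å for C8-O9 is 0.17 Å shorter than the calculated value. On the breaking side, you find C7-O9 measuring 2.20 Å. The forecast of 2.05 Å for C7-O9 is 0.15 Å shorter than the calculated value and counts as a hit. Set side by side, C8-O9 at the transition state, 2.22 Å, and C7-O9, 2.20 Å, are about the same.

How far have the bonds come? For the next numbers, bond orders are Wiberg bond orders in the IAO basis and charges are IAO charges, at B3LYP-D3(BJ)/def2-SVP. The two carbon-oxygen bonds show a C8-O9 bond order of 0.38 at the transition state and a C7-O9 bond order of 0.37. The two carbon-carbon bonds of the chain show a C3-C8 bond order of 1.38 and a C7-C3 bond order of 1.40.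

Where does the charge sit? The migrating oxygen has -0.53 e on O9 at the reactant end of the path, and then -0.73 e on O9 at the transition state. At the carbon that O9 leaves, you read 0.09 e on C7 at the reactant end of the path, and then -0.02 e on C7 at the transition state. At the carbon that receives it, you read -0.21 e on C8 at the reactant end of the path, and then 0.01 e on C8 at the transition state.

Now put the bond orders on a scale from one end of the path to the other. On that scale, C8-O9 has made 39% of its change in bond order. For the bond that breaks, C7-O9 has made 62% of its change in bond order. At the transition state, C7-O9 is further along than C8-O9. The path runs in one stage, and the two forming and breaking bonds have made 50% of their change in bond order on average at the transition state. As for the position of the saddle point on the path, the blind forecast that the transition state would be central holds: the saddle point is central.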